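`CCC[NH2+:9][BH3-:4].C[CH:7]=[O:5]`

Study notes, reading slowly from the drawing. On the left stand two molecules. N9 carries a propyl chain, the hydrogen named H9, a second hydrogen and B4, and it bears the formal plus charge. B4 bears the formal minus charge and carries H4 and two other hydrogens. In the other molecule, C7 carries a methyl group and one hydrogen and is double bonded to O5, which has no other neighbour. Written out with labels, the step is `CCC[NH2+:9][BH3-:4].C[CH:7]=[O:5]>>CCC[NH:9][BH2:4].C[CH2:7][OH:5]`. The step drawn here, read from left to right, is a transfer of two hydrogens from an amine borane to a carbonyl group.

Now compare the two sides. The right side holds two molecules again. In one of them, N9 and B4 are still bonded to each other, N9 keeps its propyl chain and its second hydrogen, B4 keeps its two other hydrogens, and the formal charges are gone. In the other, C7 is bonded to the methyl group, its own hydrogen, the former H4 and O5, and O5 is bonded to the former H9. Note the pairing: H9 moves from N9 to O5, and H4 moves from B4 to C7. Two bonds form, H9-O5 and H4-C7. Two bonds break, H9-N9 and B4-H4. C7-O5 drops to a single bond. The propyl chain and the methyl group are untouched in the drawing.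

Two conventions to keep straight for later. Unless something else is named, an energy here is an electronic energy at B3LYP-D3(BJ)/def2-SVP in the gas phase, and a barrier is counted from the complex of the two partners. By bond order is meant the Wiberg bond order in the IAO basis, by charge the IAO charge.

The atoms to watch are H9 and H4, each with its partner from the left side and its partner from the right side. In the calculation, at 4% of the stretch of the path in which the bonds change the electronic energy at B3LYP-D3(BJ)/def2-SVP in the gas phase is 6.6 kcal/mol above the complex of the two partners, with H9-O5 at 1.69 Å (bond order 0.09), H4-C7 at 1.97 Å (0.08), H9-N9 at 1.04 Å (0.80), B4-H4 at 1.23 Å (0.88).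

Where does the transition state lie? The transition state lies at 39% of the stretch of the path in which the bonds change.

How high does it stand? The calculation finds a barrier in electronic energy above the complex of the two partners at B3LYP-D3(BJ)/def2-SVP in the gas phase that comes to 12.3 kcal/mol. Right beside it stands a barrier in electronic energy above the complex of the two partners at ωB97M-V/def2-TZVP//B3LYP-D3(BJ)/def2-SVP in the gas phase that comes to 16.4 kcal/mol.

Is this transition state early or late? Judged by how far the bond changes have come at the transition state, 39% on average (under 40% early, over 60% late), the transition state is early; the per cent of the stretch says where it lies on the way, which is another measure. The path has a single stage.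

Next stop: O5 and C7, each with its new hydrogen, H9 and H4. On the computed path, at 97% of the stretch of the path in which the bonds change the electronic energy at B3LYP-D3(BJ)/def2-SVP in the gas phase is 8.8 kcal/mol below the complex of the two partners, with H9-O5 at 0.97 Å (bond order 0.80), H4-C7 at 1.11 Å (0.90), H9-N9 at 1.91 Å (0.07), B4-H4 at 2.06 Å (0.05). The point at 97% of that stretch is not the path's end: its energy stands 5.3 kcal/mol above the minimum at the product end of the path. The step carries a -14.1 kcal/mol reaction energy in electronic energy between the minima at the two ends of the path at B3LYP-D3(BJ)/def2-SVP in the gas phase.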